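Question: between which atoms must bonds be made and broken in `CO[CH:2]=[C:7]=O.CC(C)[CH:3]=[C:8]=O>>CO[C@H:2]1[C:7](=O)[C@H:3](C(C)C)[C:8]1=O`, and how far does the barrier of this step depend on the kind of calculation?

As drawn, from left to right, this step is a [2+2] cycloaddition of two ketenes to a cyclobutane-1,3-dione.

Two bonds have to be made, C2-C8 and C7-C3, and none is broken outright; C2-C7 drops to a single bond and C3-C8 drops to a single bond. One ketene, `CO[CH:2]=[C:7]=O`, has C2 doubly bonded to C7; C2 carries a methoxy group and one hydrogen, and C7 carries a doubly bonded oxygen. The other ketene, `CC(C)[CH:3]=[C:8]=O`, has C3 doubly bonded to C8; C3 carries an isopropyl group and one hydrogen, and C8 carries a doubly bonded oxygen. Each substituted carbon bonds to the carbonyl carbon of the other molecule. The new four-membered ring of `CO[C@H:2]1[C:7](=O)[C@H:3](C(C)C)[C:8]1=O` runs through C2, C7, C3 and C8, which places the ketone carbons C7 and C8 opposite each other, and likewise the methoxy-bearing C2 and the isopropyl-bearing C3.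

Electronic energies in the gas phase, barriers from the separated molecules; both levels on geometries from B3LYP-D3(BJ)/def2-SVP.

At M06-2X/def2-TZVP this step's barrier is 16.4 kcal/mol, at ωB97M-V/def2-TZVP 15.6 kcal/mol: a move by -0.8 kcal/mol.

In its class the 51 steps computed alike have a median move of -0.4 kcal/mol; eight of ten are found in the span from -1.4 kcal/mol to +0.1 kcal/mol: this step lies inside that span.

Little comes from the class's median move, -0.4 kcal/mol, so look to the allowance; for a next step computed alike expect the barrier at ωB97M-V/def2-TZVP within 1.0 kcal/mol of its barrier at M06-2X/def2-TZVP plus the class's median: in the class itself that held for eight of ten or more of the steps.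

The bare distance between this step's two barriers is 0.8 kcal/mol; the class's median added gives a sum of 16.0 kcal/mol, 0.4 kcal/mol away: within the allowance.

This step is not among the 51 steps counted.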